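Which bonds have to be made and broken here? Take the reaction as drawn: `COC(OC)/[CH:2]=[CH:7]/[CH2:9][O:8][C:5]#[N:6]>>COC(OC)[C@@H:2]([CH:7]=[CH2:9])[N:6]=[C:5]=[O:8]`. One bond forms, N6-C2, and one bond breaks, O8-C9. Where do those atoms sit? On the left, C9 is a methylene carbon bearing O8, and O8 carries the cyano group, made up of C5 and N6. C9 is joined to C7, and C7 is double-bonded to C2, which carries one hydrogen and the dimethoxymethyl group. You can see that C2 stands two bonds away from C9. N6 is the terminal atom of the cyano group, and on the right it is bound to C2. So the unit of N6, C5 and O8 is attached to C9 through oxygen on the left and to C2 through nitrogen on the right.

What becomes of the other bonds? Four of them change order. C7-C2 drops to a single bond and C9-C7 rises to a double bond, so the carbon-carbon double bond now stands at the end of the chain, with C9 as a terminal methylene. N6-C5 drops to a double bond and C5-O8 rises to a double bond, so the triple bond of the cyano group gives way to the two adjacent double bonds of an isocyanate group. C2 now holds four different groups: hydrogen, the dimethoxymethyl group, the vinyl group and the isocyanate nitrogen, and it is drawn as a stereocentre.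

Now follow the labels round: N6, C5, O8, C9, C7, C2, and back to N6. At the saddle point these reacting atoms form a ring of six atoms. How high is that pass?

Each number in a solvent rests on single points at the gas-phase geometries, in electronic energy at B3LYP-D3(BJ)/def2-SVP, and is set against the gas phase; the barrier is counted from the minimum at the reactant end of the path; up to 0.5 kcal/mol counts as about the same. The calculation finds a barrier of 14.2 kcal/mol in the gas phase. In the conductor-like model acetonitrile lowers the barrier by 0.2 kcal/mol and toluene lowers it by 0.1 kcal/mol: both count as about the same as in the gas phase. In SMD acetonitrile lowers the barrier by 0.6 kcal/mol and toluene lowers it by 0.3 kcal/mol: the second counts as about the same as in the gas phase. The conductor-like model and SMD lie within 0.5 kcal/mol of each other in the barrier, for each solvent. Charges are IAO charges. The labelled atoms as drawn are C2, C7 and C9 of the three-carbon chain and O8, C5 and N6 of the cyanate unit, and at them N6-C2 forms, O8-C9 breaks, C7-C2 drops to a single bond, C9-C7 rises to a double bond, N6-C5 drops to a double bond and C5-O8 rises to a double bond. Signs aside, the labelled atoms bear 0.21 e more charge at the transition state than at the reactant end of the path. Of every 100 steps computed alike whose labelled atoms bear over 0.10 e more charge, signs aside, at the transition state, acetonitrile in the conductor-like model lowers the barrier in 71, leaves it about the same in 20 and raises it in 9: this step is one of the 20 with about the same barrier; in SMD acetonitrile lowers this step's barrier.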